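`CCC(CC)[S@@H+:6][SiH2-:4]`

One change separates our two structures: the carbon bonded to S6 carries two ethyl groups in one and two isopropyl groups in the other. Let us put the ethyl member on the board as the whole reaction, `CCC(CC)[S@@H+:6][SiH2-:4]>>CCC(CC)[S:6][SiH3:4]`, and the isopropyl member beside it, `CC(C)C(C(C)C)[S@H+:6][SiH2-:4]>>CC(C)C(C(C)C)[S:6][SiH3:4]`. Both reactants are drawn with a positive charge on S6 and a negative charge on Si4, and these two atoms are bonded to each other. H6 sits on S6 in the reactant and on Si4 in the product. The new bond Si4-H6 forms, and S6-H6 breaks, in the same step.

Now, where does our change stand? S6 is the atom that gives up its bond to H6, and Si4 is the atom that takes one on. The varied groups hang on the carbon next to S6, a carbon that neither makes nor breaks a bond in this step. Does a change at that position reach the barrier at all? In which direction? And does it show at the transition state?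

We fix our convention here: energies are given in electronic energy at ωB97M-V/def2-TZVP//B3LYP-D3(BJ)/def2-SVP in the gas phase and a barrier is counted from the reactant at its lowest located minimum, unless something else is named. Turning to the barrier of this hydrogen shift, from the ethyl member to the isopropyl member the barrier in electronic energy above the reactant at its lowest located minimum at ωB97M-V/def2-TZVP//B3LYP-D3(BJ)/def2-SVP in the gas phase goes down by 1.1 kcal/mol, from 20.0 kcal/mol to 18.9 kcal/mol.

Next we look at each transition state. The varied groups stand on the sulfur side of the molecule. The bond to ask about next is S6-H6, and then its partner Si4-H6. How far has each of them come? For the language of bond change, bond orders are Wiberg bond orders in the IAO basis, at B3LYP-D3(BJ)/def2-SVP. We begin with the ethyl member, where the calculation tells us that at the transition state of the ethyl member, Si4-H6 and S6-H6 are about equally far along. Moving across the board, Si4-H6 and S6-H6 are about equally far along at the transition state of the isopropyl member. Where on the path does the saddle point lie? Here the transition state is central in both members.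

What about the two distances to H6, the progress of the bonds and how evenly they change? Setting the optimised structures side by side, the two members are about the same in the Si4-H6 distance, the S6-H6 distance, the mean share of their change in bond order that the two forming and breaking bonds have made and the synchronicity, all at the transition state.

Where does the step end? Each product carries the former H6 on Si4, with S6 and Si4 still bonded: `CCC(CC)S[SiH3]` for the ethyl member and `CC(C)C(S[SiH3])C(C)C` for the isopropyl member. For this end of the path, the reaction energy in electronic energy between the reactant and the product, each at its lowest located minimum at ωB97M-V/def2-TZVP//B3LYP-D3(BJ)/def2-SVP in the gas phase for the isopropyl member, -44.8 kcal/mol, is lower than that for the ethyl member, -43.5 kcal/mol.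

We turn back to the two barriers once again: the barrier in electronic energy above the reactant at its lowest located minimum at B3LYP-D3(BJ)/def2-SVP in the gas phase for the ethyl member, 16.3 kcal/mol, is higher than that for the isopropyl member, 15.0 kcal/mol.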